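`[N-:9]=[N+:7]=[O:4].Brc1ccc(C[C:2]#[CH:3])cc1`

Look for O4-C3 and N9-C2, the two bonds to be made, in this reaction: `[N-:9]=[N+:7]=[O:4].Brc1ccc(C[C:2]#[CH:3])cc1>>Brc1ccc(C[c:2]2[n:9][n:7][o:4][cH:3]2)cc1`. As drawn, from left to right, this step is a 1,3-dipolar cycloaddition of nitrous oxide to an alkyne.

What are you given on the left? One partner is nitrous oxide, a chain of three atoms, N9, N7 and O4, drawn with two double bonds; the end atom N9 carries the formal negative charge and the central N7 the formal positive one. The other is an alkyne, with its triple bond between C2 and C3. What sits at those two carbons? C3 bears a hydrogen, and C2 bears a methylene group that links it to a benzene ring with a bromine para to that link. Which end of nitrous oxide goes to which carbon? As drawn, O4 joins C3, and N9 joins C2. And what has to be broken? O4-N7 drops to a single bond, and C3-C2 drops to a double bond. The new ring of the product runs through C2, N9, N7, O4 and C3, and neither nitrogen now carries a formal charge.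

Both barriers start from the separated molecules; B3LYP-D3(BJ)/def2-SVP, gas phase, is the level of geometries, harmonic frequencies and energies alike; in this class two molecules meet at the saddle point. At absolute zero the vibrations still hold energy, the zero-point energy; its change up to the saddle point corrects the electronic barrier. This step's barrier: 23.6 kcal/mol in electronic energy, 24.2 kcal/mol with zero-point energy; the correction is +0.6 kcal/mol. 119 of this class's steps give a median correction of +0.6 kcal/mol; their middle four fifths span +0.5 kcal/mol to +0.7 kcal/mol; the step told here lies inside that range. The electronic barrier of a further step, raised by 0.6 kcal/mol, estimates the barrier with zero-point energy; the margin, 0.1 kcal/mol, was enough for at least four in five counted steps. For this step the sum is 24.2 kcal/mol, the computed barrier 24.2 kcal/mol: a gap of 0.0 kcal/mol, inside the margin.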